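What does the transition state of `C[C:2](C)([CH2:6]C1CC1)[N+:7](C)(C)[O-:8]>>C[C:2](C)=[CH:6]C1CC1.C[N:7](C)[OH:8]` look like, and how high is its barrier?

On seeing these structures, the forecaster pictured O8 taking H6 off C6 as C2-N7 broke. As drawn, from left to right, this step is a Cope elimination. Let us read the drawing slowly, as that forecaster had to. N7 carries a formal plus charge, and O8, bonded to it, carries a formal minus charge. C2 bears two methyl groups and N7, and C6 bears H6 and the cyclopropyl ring. H6-O8 forms, H6-C6 and C2-N7 break, and C6-C2 rises to a double bond. The products are `CC(C)=CC1CC1` and `CN(C)O`.

Now for the estimates that one can make from this alone. The forecaster reasoned that the two methyl groups on C2 would ease the departure of the nitrogen group. It reasoned that the cyclopropyl group on C6 would lower the barrier slightly. The forecaster concluded that both effects should bring the barrier toward the lower end of what it had in mind. It expected H6 to be shared between C6 and O8 at the saddle point, with both of those bonds stretched to a like extent. The forecaster concluded that the transition state would be central.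

With those estimates written down, we can open the calculation, and we begin with the geometry. The optimised reactant has H6-C6 at 1.10 Å at the reactant end of the path and C2-N7 at 1.59 Å.

Now move to the saddle point. On the carbon side of the migrating hydrogen, the calculation puts H6-C6 at 1.28 Å at the transition state, and the forecast of 1.32 Å for H6-C6 proved 0.04 Å too long, which counts as a hit. On the oxygen side the structure has H6-O8 at 1.33 Å, and the forecast of 1.30 Å for H6-O8 proved 0.03 Å too short, which counts as a hit. The product end of the path has H6-O8 at 0.97 Å at the product end of the path. Back at the saddle point, the bond to nitrogen shows C2-N7 at 2.24 Å at the transition state, and the four atoms around it have an angle H6-C6-C2-N7 of 5° at the transition state.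

Lengths are one way of looking at this; electrons are another. The bond orders are of Wiberg's kind, in the IAO basis and the charges are IAO charges, at B3LYP-D3(BJ)/def2-SVP. Take the oxygen, which gives up charge on the way: O8 carries a charge of -0.71 e on O8 at the reactant end of the path, and the saddle point gives it a charge of -0.51 e on O8 at the transition state. Its neighbour N7 carries a charge of 0.27 e on N7 at the reactant end of the path, and the saddle point gives it a charge of 0.08 e on N7 at the transition state.

Next, how far has each bond come? The saddle point has an H6-O8 bond order of 0.35, an H6-C6 bond order of 0.53 and a C2-N7 bond order of 0.33. The bond between the two carbons shows a C6-C2 bond order of 1.28. Comparing the two bonds that break, the bond order of C2-N7 at the transition state, 0.33, is smaller than that of H6-C6, 0.53. Expressed as progress, H6-O8 has made 42% of its change in bond order at the transition state, and H6-C6 has made 44% of its change in bond order. H6-C6 and H6-O8 are about equally far along at the transition state. For the bond to nitrogen, C2-N7 has made 61% of its change in bond order at the transition state. Over the whole set, the three forming and breaking bonds have made 49% of their change in bond order on average. The blind forecast that the transition state would be central holds: the saddle point is central.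

That leaves the energy, so here is the convention for what comes next. The setting, unless another is named: electronic energy, ωB97M-V/def2-TZVP//B3LYP-D3(BJ)/def2-SVP, the gas phase, with a barrier measured from the minimum at the reactant end of the path. The step as a whole has a -4.9 kcal/mol reaction energy in electronic energy between the minima at the two ends of the path at ωB97M-V/def2-TZVP//B3LYP-D3(BJ)/def2-SVP in the gas phase.

Now the barrier itself, your second question. On the geometries optimised at B3LYP-D3(BJ)/def2-SVP, the saddle point's and those of the minima on both sides, the barrier in electronic energy above the minimum at the reactant end of the path in the gas phase comes to 13.3 kcal/mol at B3LYP-D3(BJ)/def2-SVP, 17.1 kcal/mol at B3LYP-D3(BJ)/6-31G(d), 16.2 kcal/mol at B3LYP-D3(BJ)/def2-TZVP, 25.7 kcal/mol at M06-2X/def2-TZVP and 24.6 kcal/mol at ωB97M-V/def2-TZVP. The blind forecast of 28.0 kcal/mol for the barrier in electronic energy above the minimum at the reactant end of the path at ωB97M-V/def2-TZVP//B3LYP-D3(BJ)/def2-SVP in the gas phase proved 3.4 kcal/mol too high.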